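`n1c[c:8]2[c:3]([C:2](=[O:5])[N:7]([c:6]3nccc[cH:4]3)[CH3:1])cc(-c3cccs3)nc2n1C(C)C`

A pyrazole ring fused to a pyridine ring forms the core of this amide. The pyrazole nitrogen carries an isopropyl group, and the pyridine ring carries a thiophene ring and, at C3, the carbonyl carbon C2, whose nitrogen N7 holds methyl C1 and a second pyridine ring through C6: `n1c[c:8]2[c:3]([C:2](=[O:5])[N:7]([c:6]3nccc[cH:4]3)[CH3:1])cc(-c3cccs3)nc2n1C(C)C`. The moving part is the bond C2-N7, which joins the carbonyl group to that nitrogen. What happens here is a turn about the carbon-nitrogen bond of an N-aryl amide. The numbers below rest on one source of calculation. A neural network potential named OrbMol v2 yielded the energies and structures.

The forecaster read C2-N7 as a partial double bond, weakened as the nitrogen lone pair was shared with the electron-poor pyridyl ring. It mistook the fused bicyclic group on C2 for one with substituents on both flanks, though C3 has the ring fusion on one side and only a CH on the other, and so took the group to sit well out of the amide plane, leaving little conjugation to lose or gain on rotation. At the start it placed the pyridyl ring on the oxygen side, with the hydrogen on C4 touching O5 weakly and the small methyl facing the fused rings. At the end it put the methyl beside O5 and the two aromatic rings face to face, offset, the arrangement it thought tertiary N-aryl amides usually favoured, and so it judged the end the lower point. At the saddle it pictured the nitrogen pyramidalizing and giving up its donation to the carbonyl, with the axis stretched almost to a single bond. It then took the usual barrier of a tertiary amide and brought it down for the electron-withdrawing pyridyl and the crowded, higher-lying start.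

The energies come first. The measure is gas-phase electronic energy, from the first minimum, where nothing else is named. The path passes through a saddle point 8.3 kcal/mol above the start in electronic energy and carries a free energy barrier of 8.2 kcal/mol at 298 K (low modes after Grimme). A single initial conformer stands behind the barrier. The same profile gives 10.9 kcal/mol in electronic energy for the reverse step. The step ends 2.6 kcal/mol below its start in electronic energy. The free energy of the step at 298 K comes to -2.7 kcal/mol. The potential approximates ωB97M-V in def2-TZVPD.

The geometry of the three points comes next. C2-N7 measures 1.44 Å at the saddle, against 1.38 Å before the turn and 1.37 Å after the turn. The total of the bond angles around N7 reads about 350° at the saddle point, against 359° before the turn and 359° after the turn. Two torsions follow the substituents of N7 through the turn. Before the turn the torsion angle O5-C2-N7-C1 is about 155°, at the saddle point 73°, after the turn about 10°. The torsion O5-C2-N7-C6 reads -72° at the saddle, against about -15° before the turn and about -160° after the turn. The side of O5 is held by C6 before the turn and by C1 after the turn. At the transition state C6 and C1 straddle the carbonyl plane and lean toward O5. The neighbouring bonds join in. A turn about C3-C2 comes with the motion, and the tilt about C3-C2, counted from flat, is about 45° before the turn, about 0° in the transition state and about 40° after the turn. N7-C6 turns as well on the way, and the tilt about N7-C6, counted from flat, goes from about 20° before the turn to about 25° in the transition structure and to about 45° after the turn. Only one of the two ways over the top was calculated.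

Now the forecast can be set against the calculation, verdict by verdict. The guess for the barrier in electronic energy, 13.0 kcal/mol, lay 4.7 kcal/mol too high. On end minus start in electronic energy the forecaster gave -2.5 kcal/mol, which is 0.1 kcal/mol too high. The guess for the axis at the saddle point, 1.45 Å, was 0.01 Å too long.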